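`O=[C:3]=[CH:5]Br.Fc1cc(F)cc([CH:8]=[O:9])c1>>O=[C:3]1[C@@H:5](Br)[C@@H:8](c2cc(F)cc(F)c2)[O:9]1`

`O=[C:3]=[CH:5]Br.FC(F)[CH:8]=[O:9]>>O=[C:3]1[C@H:5](Br)[C@H:8](C(F)F)[O:9]1`

One class holds both reactions shown: taken from left to right as drawn, either one is a [2+2] cycloaddition of a ketene with a carbonyl compound to a beta-lactone.

Both members have the same molecule on the left-hand side, bromoketene: C3 carries the ketene oxygen, and C5, double-bonded to C3, carries the bromine and one hydrogen. Its partner on the left is an aldehyde in each case, with C8 as the carbonyl carbon and O9 as the carbonyl oxygen. On the right-hand side of each reaction stands one molecule, a beta-lactone with a four-membered ring. Going round that ring: C3, C5, C8, O9, and back to C3. Two bonds are new on the right, for both members alike: C5-C8 forms and C3-O9 forms. Also worth writing down: the C5-C3 double bond drops to a single bond, and the C8-O9 double bond drops to a single bond. Now the one group that changes from member to member. In the 3,5-difluorophenyl member it is a phenyl ring with two fluorines, joined to C8 through a ring carbon. In the difluoromethyl member it is a carbon with two fluorines and one hydrogen, joined to C8 directly. On both sides of each reaction the group stands on C8, one of the atoms whose bonds change.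

One definition serves both members: right-hand side less left-hand side, taken between the separate, relaxed molecules of the two sides; lower means more negative or less positive, and a lower member is named only where the two differ by more than 1.0 kcal/mol; only the level changes; the reaction energies stay electronic and in the gas phase; the same structures, those optimised at B3LYP-D3(BJ)/def2-SVP, are used at both levels.

At B3LYP-D3(BJ)/def2-SVP the reaction energy of the 3,5-difluorophenyl member is -31.6 kcal/mol and that of the difluoromethyl member -38.9 kcal/mol; the difference comes to 7.3 kcal/mol, and the lower value belongs to the difluoromethyl member.

The 3,5-difluorophenyl member's reaction energy at B3LYP-D3(BJ)/def2-TZVP amounts to -26.4 kcal/mol, the difluoromethyl member's to -32.5 kcal/mol; the two differ by 6.1 kcal/mol, with the difluoromethyl member the lower.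

Run the difluoromethyl member's reaction forwards and the 3,5-difluorophenyl member's backwards, on paper: the energy of that exchange is the difluoromethyl member's reaction energy less the 3,5-difluorophenyl member's.

Between B3LYP-D3(BJ)/def2-SVP and B3LYP-D3(BJ)/def2-TZVP the shifts in reaction energy are +5.2 kcal/mol for the 3,5-difluorophenyl member, +6.4 kcal/mol for the difluoromethyl member; the difference was -7.3 kcal/mol and becomes -6.1 kcal/mol: a change of 1.2 kcal/mol.

The count for this class covers 461 pairs built from 357 reactions: a pair's difference changes by a median of 0.4 kcal/mol, against 6.2 kcal/mol for a reaction energy alone, both as sizes; in eight pairs out of ten the change is 1.1 kcal/mol or less; of 393 pairs with a lower member at B3LYP-D3(BJ)/def2-SVP, that member is still the lower at B3LYP-D3(BJ)/def2-TZVP in 382, the other one in none, and the call is too close in 11; that count includes this pair.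

Looking ahead to the next pair of this class, the difference at B3LYP-D3(BJ)/def2-TZVP can be put equal to the one at B3LYP-D3(BJ)/def2-SVP, a rule that is off by 1.1 kcal/mol or less eight times out of ten; the ranking is kept in 382 of 393 ranked pairs; one reaction energy alone shifts by 6.2 kcal/mol in the median, at least double the 0.4 kcal/mol of a difference; the 1.1 kcal/mol reflects how the differences scatter, not how accurate either level is.

Carried over unchanged, this pair's difference would be off by 1.2 kcal/mol, outside the 1.1 kcal/mol allowed; and the difluoromethyl member keeps the lower reaction energy from B3LYP-D3(BJ)/def2-SVP to B3LYP-D3(BJ)/def2-TZVP.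

How often such an estimate holds was counted on some computed cases of the class; for further cases it may hold less often.

On the same geometries the more reliable ωB97M-V/def2-TZVP gives reaction energies of -33.4 kcal/mol for the 3,5-difluorophenyl member and -38.8 kcal/mol for the difluoromethyl member.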